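Which bonds have to be made and broken in `C[N+:7](=[CH2:8])[C-:9](C#N)[C:6](C1CC1)=[O:5]>>C[N:7]1[CH2:8][O:5][C:6](C2CC2)=[C:9]1C#N`? The step drawn here, read from left to right, is a ring closure of an acyl azomethine ylide to a 4-oxazoline.

What stands at the reacting atoms of the reactant? These five atoms form an open chain, in the sequence C8, N7, C9, C6, O5. C8 is a methylene carbon, joined by a double bond to N7. N7 bears a methyl group and the formal positive charge. C9 bears the formal negative charge and the cyano group. C6 is a carbonyl carbon, with O5 as its oxygen and a cyclopropyl group as its further substituent.

What happens to the bonds? C8-O5 forms, and no bond breaks as drawn. N7-C8 drops to a single bond, C6-O5 drops to a single bond, and C9-C6 rises to a double bond.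

What does the product look like? The new bond joins the two ends of the chain, and a five-membered ring results. This molecule carries no formal charges.

As its zero a barrier has the reactant at its lowest located minimum; nothing was optimised in a solvent model: the gas-phase geometries are kept, and the energy in such a model is computed on them as they are; barriers are told in electronic energy, at B3LYP-D3(BJ)/def2-SVP. In a conductor-like polarizable continuum model of acetonitrile this step's barrier is 10.6 kcal/mol; in the SMD (solvation model based on density) continuum model of acetonitrile it is 9.9 kcal/mol, and the shift is -0.7 kcal/mol. In the class as counted, 43 steps, a median shift of -0.5 kcal/mol is found, and a span of -0.7 kcal/mol to -0.4 kcal/mol for eight of ten; this step is one of the counted; it lies at the lower edge of that span. With a further step of the class in view, the class's rule gives that step's barrier in the SMD model of acetonitrile as the one in the conductor-like model of acetonitrile less 0.5 kcal/mol, in most cases within 0.2 kcal/mol (so far does the span reach from its median); no error of a continuum model is in that margin, only the spread of the shift. On the present step 10.6 kcal/mol less 0.5 kcal/mol comes out at 10.1 kcal/mol, beside 9.9 kcal/mol computed in the SMD model of acetonitrile, so that 0.2 kcal/mol lies between the two, inside the margin; the barrier in the conductor-like model of acetonitrile, left as it is, lies 0.7 kcal/mol from the value computed in the SMD model of acetonitrile.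

How often such an estimate holds was counted on some computed cases of the class; for further cases it may hold less often.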